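Look at what sits around the reacting atoms in this step: `C#[C:1][CH2:4][N:8]1C[CH2:5]1>>C1[N+:8]([CH2-:4])=[CH:5]1.C#[CH:1]`. The steps of its class are taken from two public data sets and computed anew: those in which the same pattern of bonds between the same elements forms, breaks and changes in order.

What do you have on the left? The molecule is `C#[C:1][CH2:4][N:8]1C[CH2:5]1`, an aziridine that carries a propargyl group on its nitrogen. The ring has three members: N8, C5 and one unlabelled methylene carbon. N8 bears no hydrogen, and its third bond leaves the ring and goes to C4. C4 is a methylene group standing between N8 and C1. C1 is the inner carbon of the alkyne, with a triple bond to a terminal carbon that carries one hydrogen. C5 is a ring methylene carbon joined to N8, and H5 is one of its two hydrogens. No atom of the reactant carries a formal charge.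

Which bonds change? C1-C4 breaks. C5-H5 breaks as well, and C1-H5 forms, which hands H5 from the ring carbon to the alkyne carbon. The triple bond stands on both sides of the arrow.

How many molecules come out? Two. One is `C#[CH:1]`, acetylene, in which C1 now bears the former H5. The other is `[CH2-:4][N+:8]1=[CH:5]C1`. What is new in it? The ring still has three members, and a double bond now joins N8 to C5, which bears one hydrogen. N8 carries a formal positive charge. C4, a methylene end bonded to N8 alone, carries a formal negative charge.

On geometries from B3LYP-D3(BJ)/def2-SVP throughout: electronic energies in the gas phase, with barriers from the minimum at the reactant end of the path. This step's barrier is 83.2 kcal/mol at M06-2X/def2-TZVP and 84.0 kcal/mol at ωB97M-V/def2-TZVP: it moves by +0.8 kcal/mol. In its class, 79 steps computed alike, the same change comes to +0.4 kcal/mol in the median and to between -0.1 kcal/mol and +0.8 kcal/mol in eight of ten: this step lies at the upper edge of that span. Between M06-2X/def2-TZVP and ωB97M-V/def2-TZVP the class's median move is small, +0.4 kcal/mol: on a next step of this class computed alike it is the allowance that counts: 0.5 kcal/mol around the barrier at M06-2X/def2-TZVP with the median added, as in eight of ten or more of these steps. On this step itself 83.2 kcal/mol with the median added gives 83.6 kcal/mol, 0.4 kcal/mol from the 84.0 kcal/mol at ωB97M-V/def2-TZVP: within that allowance; with nothing added the two barriers lie 0.8 kcal/mol apart; this step is one of the 79 steps counted.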